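`C[C:9]([C:4](O)=[O:8])=[C:5](O)O`

Which groups sit on the reacting atoms of this single molecule? C9 carries a methyl group and is doubly bonded to C5, which bears two hydroxyl groups. C9 is singly bonded to C4, the carbon of a carboxylic acid group, and C4 bears a hydroxyl group beside its doubly bonded oxygen, O8. In the drawing the step is `C[C:9]([C:4](O)=[O:8])=[C:5](O)O>>C[C:9]1=[C:4](O)[O:8][C:5]1(O)O`. A carbon-oxygen bond forms, a carbon-carbon single bond becomes a double bond, a carbon-carbon double bond becomes a single bond and a carbon-oxygen double bond becomes a single bond: this step and the other members of its class, steps that start from one molecule, taken from a public data set and computed anew, share this pattern of bonds. Membership goes by the changing bonds and by which of them share an atom, not by what else the molecule bears; the largest member has 9 non-hydrogen atoms.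

Which atoms become joined, and what happens to the bonds between them? O8 and C5 start out linked through C4 and C9, and C5-O8 is the new bond. C5-C9 drops to a single bond, C4-C9 rises to a double bond, and C4-O8 drops to a single bond. At the saddle point C4, C5, O8 and C9 form a ring of four atoms.

What is new in the product? The molecule `C[C:9]1=[C:4](O)[O:8][C:5]1(O)O` holds a four-membered ring of one oxygen and three carbons. C5 now bears O8 and two hydroxyl groups on a saturated carbon. C4 bears O8 and a hydroxyl group and is doubly bonded to C9, which carries the methyl group.

Electronic energies in the gas phase, barriers from the minimum at the reactant end of the path; both levels on geometries from B3LYP-D3(BJ)/def2-SVP.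

This step's barrier is 56.4 kcal/mol at B3LYP/def2-SVP and 57.1 kcal/mol at B3LYP-D3(BJ)/def2-SVP: it moves by +0.7 kcal/mol. Of its class 123 steps are computed alike: for them that move has a median of +0.3 kcal/mol, and eight of ten lie between -0.2 kcal/mol and +0.7 kcal/mol: this step lies at the upper edge of that span.

The class's median move is small, +0.3 kcal/mol, so it is the allowance that counts; for a next step of this class computed alike, add the class's median to its barrier at B3LYP/def2-SVP and allow 0.5 kcal/mol either way for the barrier at B3LYP-D3(BJ)/def2-SVP: eight of ten or more of the counted steps lay inside. Left as it stands, this step's 56.4 kcal/mol at B3LYP/def2-SVP lies 0.7 kcal/mol from its barrier at B3LYP-D3(BJ)/def2-SVP; with the median added the sum reads 56.7 kcal/mol and misses by 0.4 kcal/mol: within the allowance. This step is one of the 123 steps counted.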